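Start with the ring and with what hangs on it, as the reaction is drawn: `C[C@H:4]1[C:1](Cc2ccccc2)=[CH:2][CH2:9][S:3]1(=O)=O>>C/[CH:4]=[C:1](\Cc1ccccc1)[CH:2]=[CH2:9].O=[S:3]=O`. The ring has five atoms: S3, C4, C1, C2 and C9. S3 carries two oxygens, each drawn with a double bond, and is bonded to two carbons that differ. C4 carries a methyl group and one hydrogen and is a stereocentre, while C9 is a plain methylene carbon with two hydrogens. Next to C4 stands C1, which carries a benzyl group and is the substituted end of the ring double bond. The other end of that double bond, C2, carries one hydrogen and joins the ring back to C9. The phenyl ring is attached to C1 through the benzyl methylene, and none of its atoms changes a bond.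

Now count what has to change on the way from the ring to the products. The sulfur leaves with both its oxygens, and two bonds break for that: C4-S3 and C9-S3, in the same step. Sulfur dioxide comes away as a molecule of its own, and what remains is an open chain of four carbons, C4, C1, C2 and C9. Nothing new is joined, as every carbon-carbon link in the diene is already present in the ring. C4-C1 rises to a double bond, C2-C9 rises to a double bond, and C1-C2 drops to a single bond. In the diene as drawn, the methyl group on C4 and the benzyl group on C1 stand on the same side of the C4-C1 double bond, and C9 ends up as a terminal methylene. The question now is how high the barrier to this loss of sulfur dioxide is.

Energies are electronic, at B3LYP-D3(BJ)/def2-SVP; the barrier is counted from the minimum at the reactant end of the path; each number in a solvent rests on single points at the gas-phase geometries and is set against the gas phase; 0.5 kcal/mol or less counts as about the same. In the calculation, this ring opening has a barrier of 20.4 kcal/mol in the gas phase. For acetonitrile, the conductor-like model raises the barrier by 1.1 kcal/mol; SMD raises it by 1.1 kcal/mol. For toluene, the conductor-like model raises the barrier by 0.7 kcal/mol; SMD raises it by 0.6 kcal/mol. Between the two solvents in the conductor-like model the barrier differs by 0.4 kcal/mol, which counts as about the same. Charges are IAO charges. The labelled atoms are the ring sulfur S3, the methyl-bearing carbon C4, the benzyl-bearing carbon C1, the ring carbon C2 and the methylene carbon C9; at them C4-S3 and C9-S3 break, C4-C1 and C2-C9 rise to double bonds, and C1-C2 drops to a single bond. Signs aside, the labelled atoms bear 0.62 e less charge at the transition state than at the reactant end of the path. Take 100 steps computed alike whose labelled atoms bear over 0.10 e less charge, signs aside, at the transition state: acetonitrile in the conductor-like model lowers the barrier in 31 of them, leaves it about the same in 35 and raises it in 34; this step is among the 34 with the higher barrier; in SMD acetonitrile raises this step's barrier. This step's gas-phase barrier is better taken from ωB97M-V/def2-TZVP, which on the same geometries gives 33.9 kcal/mol.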